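The bonds to make and break can be read straight off the drawing: `CC[C:3](C)=[N+:2]=[N-:4].COC(=O)[CH:6]=[CH2:1]>>CC[C@@:3]1(C)[N:2]=[N:4][CH2:1][C@@H:6]1C(=O)OC`. Two bonds have to be made, C3-C6 and N4-C1, and no pair of atoms comes apart. What gets given up is double bonds: C3-N2 drops to a single bond and C6-C1 drops to a single bond. N2-N4 is drawn as a double bond on both sides of the arrow.

Look at what each partner brings. The diazo compound `CC[C:3](C)=[N+:2]=[N-:4]` brings a chain of three atoms, C3, N2 and N4, with the formal plus charge drawn on N2 and the formal minus charge on N4. C3 carries a methyl group and an ethyl group and has no hydrogen. The acrylate `[CH2:1]=[CH:6]C(=O)OC` brings two atoms, C6 and C1: C6 holds the methyl ester group and one hydrogen, and C1 is the methylene end. Three atoms and two atoms make a ring of five, so a single step can close it.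

The drawing also fixes the way round. The carbon end of the chain, C3, joins C6, the carbon with the ester group, and the nitrogen end, N4, joins the methylene end, C1. The product `CC[C@@:3]1(C)[N:2]=[N:4][CH2:1][C@@H:6]1C(=O)OC` is a ring of five atoms, C3, N2, N4, C1 and C6, and both nitrogen atoms stay in it. C3 ends up as a quaternary carbon bonded to methyl, ethyl, N2 and C6. C3 and C6 are both stereocentres, each with its configuration drawn.

In the calculation, the reacting atoms form a ring of five atoms at the saddle point, and the ester carbonyl group there is s-cis to the reacting C6-C1 double bond. So how high is this step?

Energies are electronic, at B3LYP-D3(BJ)/def2-SVP; the barrier is counted from the complex of the two partners; each number in a solvent rests on single points at the gas-phase geometries and is set against the gas phase; 0.5 kcal/mol or less counts as about the same. The calculation gives a barrier of 10.5 kcal/mol in the gas phase. In acetonitrile the conductor-like model lowers the barrier by 0.6 kcal/mol and SMD lowers it by 0.6 kcal/mol. In toluene the conductor-like model lowers the barrier by 0.3 kcal/mol and SMD lowers it by 0.2 kcal/mol: both count as about the same as in the gas phase. Acetonitrile and toluene leave the barrier about where the other does, 0.3 kcal/mol apart, both in the conductor-like model. Charges are IAO charges. The labelled atoms are C3, N2 and N4 of the diazo compound and C6 and C1 of the acrylate; at them C3-C6 and N4-C1 form, C3-N2 and C6-C1 drop to single bonds, and N2-N4 is drawn double on both sides. The labelled atoms bear 0.12 e less charge, whatever its sign, at the transition state than at the reactant end of the path. Of every 100 steps computed alike whose labelled atoms bear over 0.10 e less charge, signs aside, at the transition state, acetonitrile in the conductor-like model lowers the barrier in 31, leaves it about the same in 36 and raises it in 33: this step is one of the 31 with the lower barrier; in SMD acetonitrile lowers this step's barrier.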